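`CO[C:7]([O:3][C@@H:9](c1ccc(Br)cc1)[CH:8]=[CH2:1])=[CH2:5]`

What has to be known before a barrier means anything? Start with the drawing. C7 carries a methoxy group, O3 and a methylene end, C5. O3 leads to C9, which bears the bromophenyl group and the vinyl group, C8 and C1. On the way from `[CH2:1]=[CH:8][C@@H:9]([O:3][C:7](=[CH2:5])OC)c1ccc(Br)cc1` to `CO[C:7](=[O:3])[CH2:5][CH2:1]/[CH:8]=[CH:9]\c1ccc(Br)cc1`, C5-C1 forms and O3-C9 breaks. C7-O3 rises to a double bond, and C9-C8 rises to a double bond. C5-C7 drops to a single bond, and C8-C1 drops to a single bond. At the transition state the reacting atoms form a ring of six atoms, a chair.

So there is one saddle point, but how high is it, in which kind of energy, and counted from what? The level is ωB97M-V/def2-TZVP//B3LYP-D3(BJ)/def2-SVP in the gas phase and the energies are given in electronic energy, unless something else is named; a barrier is counted from the reactant at its lowest located minimum. On that footing the calculation gives a barrier of 26.4 kcal/mol in electronic energy above the reactant at its lowest located minimum at ωB97M-V/def2-TZVP//B3LYP-D3(BJ)/def2-SVP in the gas phase.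

A sceptic asks next what vibration does to this figure. Zero-point energy is the vibrational energy that a molecule keeps even in its lowest state. Going from electronic energy to electronic energy with zero-point energy at B3LYP-D3(BJ)/def2-SVP in the gas phase lowers the barrier, counted from the reactant at its lowest located minimum, by 1.2 kcal/mol. With that term included, the climb comes to a barrier of 25.3 kcal/mol in electronic energy with zero-point energy above the reactant at its lowest located minimum at ωB97M-V/def2-TZVP//B3LYP-D3(BJ)/def2-SVP in the gas phase.

What of enthalpy? Going from electronic energy to enthalpy at B3LYP-D3(BJ)/def2-SVP in the gas phase lowers the barrier, counted from the reactant at its lowest located minimum, by 1.4 kcal/mol. The computed figure is a barrier of 25.0 kcal/mol in enthalpy above the reactant at its lowest located minimum at ωB97M-V/def2-TZVP//B3LYP-D3(BJ)/def2-SVP in the gas phase.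

And free energy? Here the calculation arrives at a barrier of 26.3 kcal/mol in free energy (harmonic, 1 atm) above the reactant at its lowest located minimum at ωB97M-V/def2-TZVP//B3LYP-D3(BJ)/def2-SVP in the gas phase. For the shift, going from electronic energy to free energy (harmonic, 1 atm) at B3LYP-D3(BJ)/def2-SVP in the gas phase moves the barrier, counted from the reactant at its lowest located minimum, by 0.1 kcal/mol, which counts as about the same.

Does the treatment of the low modes matter? Treating them after Grimme yields a barrier of 25.8 kcal/mol in free energy (low modes after Grimme, 1 atm) above the reactant at its lowest located minimum at ωB97M-V/def2-TZVP//B3LYP-D3(BJ)/def2-SVP in the gas phase. Going from electronic energy to free energy (low modes after Grimme, 1 atm) at B3LYP-D3(BJ)/def2-SVP in the gas phase moves the barrier, counted from the reactant at its lowest located minimum, by 0.6 kcal/mol, which counts as about the same.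

How much hangs on the standard state? With that choice changed, the same treatment yields a barrier of 25.8 kcal/mol in free energy (low modes after Grimme, 1 M) above the reactant at its lowest located minimum at ωB97M-V/def2-TZVP//B3LYP-D3(BJ)/def2-SVP in the gas phase.

From where has all this been counted? The reactant end of the path holds a minimum of its own, and it is a starting point too. Counted from it, the calculation arrives at a barrier of 17.2 kcal/mol in electronic energy above the minimum at the reactant end of the path at ωB97M-V/def2-TZVP//B3LYP-D3(BJ)/def2-SVP in the gas phase.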